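`C[C@@:3]1(c2ccncc2)[CH2:6][CH:1]=[N:4]1>>C/[C:3](c1ccncc1)=[N:4]\[CH:1]=[CH2:6]`

`COc1ccc([C@@:3]2(C)[CH2:6][CH:1]=[N:4]2)cc1>>COc1ccc(/[C:3](C)=[N:4]/[CH:1]=[CH2:6])cc1`

The two reactions shown share their class: either one, taken from left to right as drawn, is a four-electron ring opening of a 1-azetine.

Same in both the 4-pyridyl member and the 4-methoxyphenyl member: one molecule on the left-hand side, one on the right-hand side, and the left-hand molecule holds a four-membered ring of one nitrogen and three carbons. Ring atoms by label: C3 carries the methyl group and the aryl group, C6 is the methylene joined to C3, C1 bears one hydrogen, and N4 links C1 back to C3. Now the changes, the same for both members. C6-C3 breaks, which opens the four-membered ring and leaves the chain C6, C1, N4, C3 on the right-hand side. C6-C1 rises to a double bond, with C6 now a terminal methylene. N4-C3 rises to a double bond. C1-N4 drops to a single bond. The one changed group is the aryl group: a pyridine ring joined through the carbon opposite its nitrogen in the 4-pyridyl member, a benzene ring with a methoxy group opposite the point of attachment in the 4-methoxyphenyl member. On each side it sits directly on C3, an atom whose bonds change: on the left-hand side C3 is a ring atom, on the right-hand side the carbon of the N4-C3 double bond.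

Neither the level nor the medium changes: each number is a reaction energy at B3LYP-D3(BJ)/def2-SVP in the gas phase; one definition serves both members: right-hand side less left-hand side, taken between the reactant and the product, each at its lowest located minimum; structures are not part of the comparison: reactants and products are those of B3LYP-D3(BJ)/def2-SVP, and so are the harmonic frequencies; a difference of 1.0 kcal/mol or less is too close to call; above that, the lower reaction energy is the more negative or less positive one; the conditions behind a free energy are an ideal gas at 1 atm for each molecule, and 298.15 K. For the reaction energy in electronic energy the calculation returns -11.7 kcal/mol for the 4-pyridyl member and -13.4 kcal/mol for the 4-methoxyphenyl member: a difference of 1.7 kcal/mol, and the 4-methoxyphenyl member lies lower. The reaction energies in free energy are -13.5 kcal/mol (the 4-pyridyl member) and -15.0 kcal/mol (the 4-methoxyphenyl member); the 4-methoxyphenyl member's reaction energy is the lower of the two, by 1.5 kcal/mol. The 4-methoxyphenyl member's reaction energy less the 4-pyridyl member's equals the energy of an exchange on paper, in which the 4-methoxyphenyl member's reaction runs forwards and the 4-pyridyl member's backwards. The 4-pyridyl member's reaction energy shifts by -1.8 kcal/mol between electronic energy and free energy; the 4-methoxyphenyl member's shifts by -1.6 kcal/mol; that takes the difference from -1.7 kcal/mol to -1.5 kcal/mol: a change of 0.2 kcal/mol. In this class, where 313 pairs of 264 reactions are counted, the median sizes are 1.5 kcal/mol for the shift of a reaction energy and 0.4 kcal/mol for the change of a difference; in eight pairs out of ten the change stays at 1.0 kcal/mol or less; a lower member is named in electronic energy in 232 pairs; in free energy that member stays lower in 198, gives way in none, and the call is too close in 34; this pair was itself counted for the class. Looking ahead to the next pair of this class, carry the difference in electronic energy over unchanged; eight times out of ten the difference in free energy lies within 1.0 kcal/mol of that; the ranking is kept in 198 of 232 ranked pairs; single reaction energies are shifted at least twice as much, 1.5 kcal/mol against 0.4 kcal/mol in the median; the counts compare one setting with the other and give no verdict on the harmonic treatment. The rule, applied to this pair, misses by 0.2 kcal/mol, within the 1.0 kcal/mol allowed; in electronic energy as in free energy, the lower reaction energy belongs to the 4-methoxyphenyl member.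

How often such an estimate holds was counted on some computed cases of the class; for further cases it may hold less often.

With the geometries unchanged, a better level, ωB97M-V/def2-TZVP, gives electronic reaction energies of -4.7 kcal/mol for the 4-pyridyl member and -6.1 kcal/mol for the 4-methoxyphenyl member.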